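`[CuH:3]<-1<-2(<-[CH:5](=[CH2:2]1)[C@@H](CCC(=O)N1CCC(CC1)C(=O)OC)N)<-[P](C)(CCC[P:4]2(C)C)C`

How high is the barrier for the shift of H3 in this copper complex? The step is written as `[CuH:3]<-1<-2(<-[CH:5](=[CH2:2]1)[C@@H](CCC(=O)N1CCC(CC1)C(=O)OC)N)<-[P](C)(CCC[P:4]2(C)C)C>>[Cu:3]<-1([C@@H:5]([CH3:2])[C@@H](CCC(=O)N2CCC(C(OC)=O)CC2)N)<-[P:4](CCC[P]1(C)C)(C)C`. What happens here is the shift of a hydride from copper to the end carbon of a bound alkene. In the starting drawing, H3 is bonded to Cu3 and the alkene carbons C5 and C2 are shown on the same metal. Arrows in the drawing mark ligand atoms that lend electrons to the metal, and neighbouring carbons with arrows are held side-on as one unit. The source of geometries and energies is OrbMol v2, a neural network potential; OrbMol v2 imitates ωB97M-V/def2-TZVPD, and a small network taught at this level on like steps corrected both geometries and energies. The ligands on Cu3 at the start include bis(dimethylphosphino)propane, and each phosphorus of that chelate carries methyl groups. C5 bears a carbon with an amino group, and the chain from that carbon ends in an amide whose nitrogen belongs to a saturated ring carrying a methyl ester. In the final drawing, C2 has become a methyl group and C5 is an alkyl carbon singly bonded to Cu3. As the drawing has it, C2-H3 forms, and Cu3-H3 and Cu3-C2 break.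

Which end of the alkene takes H3, and did the calculation choose that end? The drawing set the direction of addition, the calculation did not find it, and the direction that puts Cu3 on C2 is not told here. Did any other site of the molecule take part in the search? No other reactive group of the molecule was tried. Which spin state applies? All three points were calculated with paired spins, as a singlet.

How far has H3 travelled from Cu3 towards C2 at the transition state? Cu3-H3 passes from 1.59 Å in the starting form to 1.62 Å at the top of the barrier, and C2-H3 runs from 1.61 Å at the top of the barrier to 1.09 Å in the final form. How does the metal let go of C2? Cu3-C2 runs from 2.19 Å through 2.10 Å at the top of the barrier to 3.05 Å. What becomes of the carbon-carbon bond of the alkene along the way? C5-C2 reads 1.43 Å at the top of the barrier, against 1.36 Å in the starting form and 1.53 Å in the final form. Which carbon remains on the metal? In the final form Cu3-C5 is 2.01 Å. Does P4 remain on Cu3 after the shift? Cu3-P4 goes from 2.25 Å at the top of the barrier to 2.28 Å in the final form.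

Gas-phase electronic energy is meant, counted from the first minimum. The step requires a climb of 14.1 kcal/mol to the saddle point. The barrier comes from a single starting conformer. The step ends 9.4 kcal/mol below its start, and the profile carries a barrier that comes to 23.5 kcal/mol for the way back. Zero-point energy is left out of the electronic energies, while a hydrogen moves in this step.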